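In `C=[N:2][CH2:3][C:7](C)(N)[O:9]C>>C=[N:2][C:7](C)(N)[CH2:3][O:9]C`, two bonds have to be made and two broken: C7-N2 forms, C3-O9 forms, C7-O9 breaks and C3-N2 breaks. The steps of one class all share one pattern of changing bonds between the same elements; in this step a carbon-nitrogen bond forms, a carbon-oxygen bond forms, a carbon-nitrogen bond breaks and a carbon-oxygen bond breaks; the members are steps that start from one molecule, taken from two public data sets and computed anew. Membership goes by the changing bonds and by which of them share an atom, not by what else the molecule bears; the largest member has 9 non-hydrogen atoms.

What is the starting molecule? It is an open chain with no ring and no formal charge. A methylene end is joined by a double bond to N2, N2 is joined to C3, and C3 is joined to C7.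

What sits at the reacting atoms? N2 bears no hydrogen, and its two neighbours are the methylene end and C3. C3 is a methylene carbon with two hydrogens. C7 bears no hydrogen and has four non-hydrogen neighbours: C3, O9, a methyl group and an amino group. O9 is the oxygen of a methoxy group, with a methyl group as its second neighbour.

What is new in the product? A carbon-nitrogen bond now links C7 to N2, and a carbon-oxygen bond links C3 to O9. C7 bears N2, C3, the methyl group and the amino group; C3 bears O9, C7 and two hydrogens.

What do the reacting atoms make at the saddle point? N2, C3, C7 and O9 form a ring of four atoms there.

In this class one molecule passes through the saddle point; level, geometries and harmonic frequencies: B3LYP-D3(BJ)/def2-SVP, gas phase; both barriers count from the minimum at the reactant end of the path. The energy that vibrations keep at absolute zero, the zero-point energy, differs between starting point and saddle point: that difference is added to the electronic barrier. -4.0 kcal/mol: that is the correction of this step, whose barrier is 76.5 kcal/mol in electronic energy and 72.5 kcal/mol with zero-point energy. Counted over 104 of the class's steps, the correction has a median of -4.0 kcal/mol; the middle four fifths reach from -4.6 kcal/mol to -2.8 kcal/mol; the step told here lies inside that range. A margin of 1.2 kcal/mol around the electronic barrier less 4.0 kcal/mol took in at least four in five of these steps: keep it for a further step. On this step the rule predicts 72.5 kcal/mol, the calculation finds 72.5 kcal/mol, 0.0 kcal/mol away, inside the margin.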